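What happens to this ring closure when a cyano group is placed on the methyl substituent of the alkene partner?

Both members start from the same molecule, `[CH2-:5]/[N+:2](C)=[CH:9]\C#N`. In it, N2 carries a positive formal charge and C5 a negative one. C9 is double-bonded to N2 and bears a cyano group. The methyl member is `C/[N+:2]([CH2-:5])=[CH:9]/C#N.C[CH:4]=[CH2:1]>>C[N:2]1[CH2:5][C@@H:4](C)[CH2:1][C@@H:9]1C#N`, with `C=CC` as the partner. The cyanomethyl member has `C=CCC#N` in its place, and the reaction is `C/[N+:2]([CH2-:5])=[CH:9]/C#N.N#CC[CH:4]=[CH2:1]>>C[N:2]1[CH2:5][C@@H:4](CC#N)[CH2:1][C@@H:9]1C#N`.

Which bonds change? C9-C1 forms, C5-C4 forms, and C1-C4 and N2-C9 each drop to a single bond. The product holds a five-membered ring.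

Where does the change sit? The varied group stands on C4, an atom that gains a bond. The new cyano group is attached to a methylene carbon, and that methylene carbon separates it from C4. Two questions are open. What does this group do to the barrier? And what happens at the two forming bonds?

Take the barrier. Unless something else is named, an energy here is an electronic energy at ωB97M-V/def2-TZVP on geometries from B3LYP-D3(BJ)/def2-SVP in the gas phase, and a barrier is counted from the separated molecules. In the calculation, going from the methyl member to the cyanomethyl member lowers the barrier in electronic energy above the separated molecules at ωB97M-V/def2-TZVP//B3LYP-D3(BJ)/def2-SVP in the gas phase by 2.7 kcal/mol, from 4.7 kcal/mol to 2.0 kcal/mol.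

Now the transition state of each member, which has the endo shape in both. By bond order is meant the Wiberg bond order in the IAO basis, at B3LYP-D3(BJ)/def2-SVP. The bond to ask about next is C5-C4, formed at the atom that bears the varied group, and then its partner C9-C1. Across the pair, the two members are about the same in the mean share of their change in bond order that the two forming bonds have made, the share of its change in bond order that C9-C1 has made, the share of its change in bond order that C5-C4 has made and the synchronicity, all at the transition state. Within the cyanomethyl member, C5-C4 and C9-C1 are about equally far along at the transition state of the cyanomethyl member.

Where on the path does this point lie? The optimised structures answer that: the transition state is early in both members.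

Where does the step end? Each member closes to its substituted ring, with the cyano group on C9 in both and the varied group on C4. Between the separated molecules and the ring, the reaction energy in electronic energy between the separate, relaxed molecules of the two sides at ωB97M-V/def2-TZVP//B3LYP-D3(BJ)/def2-SVP in the gas phase for the methyl member, -62.8 kcal/mol, and that for the cyanomethyl member, -63.5 kcal/mol, are about the same.

What do the barriers look like with the method that supplied the geometries? The barrier in electronic energy above the separated molecules at B3LYP-D3(BJ)/def2-SVP in the gas phase for the methyl member, 1.6 kcal/mol, is higher than that for the cyanomethyl member, -1.7 kcal/mol.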